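`C[C:5]#[N+:3][S-:6].C/[CH:7]=[N:8]/c1ccc(F)cc1`

Two bonds have to be made in this step, C5-C7 and S6-N8, and you can find both in the reaction as drawn: `C[C:5]#[N+:3][S-:6].C/[CH:7]=[N:8]/c1ccc(F)cc1>>C[C:5]1=[N:3][S:6][N:8](c2ccc(F)cc2)[C@H:7]1C`. Is anything broken outright? As drawn, no bond breaks. C7-N8 drops to a single bond, and C5-N3, drawn triple on the left, is drawn double on the right. What do the two molecules bring? On the left, C5 carries a methyl group and is bonded to N3, which bears a formal plus charge, and S6, bonded to N3, bears a formal minus charge. On the other side, C7 carries a methyl group and a hydrogen, and N8 carries the fluorinated aryl ring. What do you get? C5 is joined to C7 and S6 to N8, so the product has a five-membered ring of C5, N3, S6, N8 and C7.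

The step drawn here, read from left to right, is a 1,3-dipolar cycloaddition of a nitrile sulfide to an imine. This way round is one of two ways in which these two partners could add; calculation alone does not settle which way such partners take in an experiment.

What is open here? How high is the barrier, what is the reaction energy, and how far do those numbers differ from one level to another?

You need the set-up for that. The saddle point and the minima on both sides were optimised at B3LYP-D3(BJ)/def2-SVP, and every other level you meet here is a single point on those structures. Energies are given in electronic energy at B3LYP-D3(BJ)/def2-SVP in the gas phase and a barrier is counted from the separated molecules, unless something else is named.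

Begin at the geometry's own level. The calculation finds a 10.5 kcal/mol barrier at B3LYP-D3(BJ)/def2-SVP in the gas phase, in electronic energy, above the separated molecules for this step. And the energy of the reaction? It comes to a reaction energy of -25.0 kcal/mol at B3LYP-D3(BJ)/def2-SVP in the gas phase, in electronic energy, between the separate, relaxed molecules of the two sides.

Now stay with the same basis set and change the functional alone. This step then shows a 20.4 kcal/mol barrier at B3LYP/def2-SVP//B3LYP-D3(BJ)/def2-SVP in the gas phase, in electronic energy, above the separated molecules. Beside it stands a reaction energy of -15.2 kcal/mol at B3LYP/def2-SVP//B3LYP-D3(BJ)/def2-SVP in the gas phase, in electronic energy, between the separate, relaxed molecules of the two sides. With B3LYP-D3(BJ)/def2-SVP as the reference, B3LYP/def2-SVP//B3LYP-D3(BJ)/def2-SVP gives a barrier, counted from the separated molecules, that is 9.9 kcal/mol higher, in electronic energy in the gas phase.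

What about another basis set? Go back to the reference functional and take the next basis set. Here the step has a 13.6 kcal/mol barrier at B3LYP-D3(BJ)/def2-TZVP//B3LYP-D3(BJ)/def2-SVP in the gas phase, in electronic energy, above the separated molecules. Next to it comes a reaction energy of -22.9 kcal/mol at B3LYP-D3(BJ)/def2-TZVP//B3LYP-D3(BJ)/def2-SVP in the gas phase, in electronic energy, between the separate, relaxed molecules of the two sides. With B3LYP-D3(BJ)/def2-SVP as the reference, B3LYP-D3(BJ)/def2-TZVP//B3LYP-D3(BJ)/def2-SVP gives a barrier, counted from the separated molecules, that is 3.1 kcal/mol higher, in electronic energy in the gas phase.

One level remains, and its name differs in functional and basis set alike. For this step it yields a 17.5 kcal/mol barrier at M06-2X/6-311+G(d,p)//B3LYP-D3(BJ)/def2-SVP in the gas phase, in electronic energy, above the separated molecules. With it goes a reaction energy of -26.5 kcal/mol at M06-2X/6-311+G(d,p)//B3LYP-D3(BJ)/def2-SVP in the gas phase, in electronic energy, between the separate, relaxed molecules of the two sides. With B3LYP-D3(BJ)/def2-SVP as the reference, M06-2X/6-311+G(d,p)//B3LYP-D3(BJ)/def2-SVP gives a barrier, counted from the separated molecules, that is 7.0 kcal/mol higher, in electronic energy in the gas phase.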